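On the left stands `COC[C:2]#[N+:1][N-:7][C:9]1=[C:8]([CH3:10])CCC1`: the nitrile carbon C2 carries a methoxymethyl group and a triple bond to N1, and N1, with a formal positive charge, is joined to N7, with a formal negative charge. N7 is bonded to the ring carbon C9, and C9 is joined by a double bond to C8, which bears the methyl carbon C10. The ring of this reactant is a cyclopentene, and its three other carbons are methylene groups. On the right stands `COC/[CH:2]=[N:1]/[N:7]=[C:9]1/CCC[C:8]1=[CH2:10]`.

The step drawn here, read from left to right, is a [1,6] shift of hydrogen from a methyl group, cis to the dipole on the far carbon of the vinyl group, to the nitrile carbon of an N-vinyl nitrile imine, giving an azine. This shift is one of two rival steps of this nitrile imine, and this calculation does not show it to beat the other, ring closure to a 4H-pyrazole.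

The product carries no formal charges, and its cyclopentane ring has exocyclic double bonds at two neighbouring carbons. The new bond on the product side is H10-C2, and the bond that is gone is H10-C10: H10 passes from C10 to C2. On the product side, C2 bears the former H10 and the methoxymethyl group, and N1-C2 is a double bond where the reactant has a triple bond. C10 is a methylene end with two hydrogens, and C10-C8 rises to a double bond. C8-C9 drops to a single bond, and C9-N7 rises to a double bond.

Reaction energies are differences between the reactant and the product, each at its lowest located minimum; the geometries come from B3LYP-D3(BJ)/def2-SVP and stay the same at both levels; all energies are electronic energies in the gas phase. For this step the calculation gives a reaction energy of -21.3 kcal/mol at M06-2X/def2-TZVP and of -24.4 kcal/mol at ωB97M-V/def2-TZVP; that is a shift of -3.1 kcal/mol. For this class (99 counted steps), the same change of level shifts the reaction energy by -3.7 kcal/mol in the median, by -5.1 kcal/mol to -2.9 kcal/mol in eight of ten; among those counted, this step lies inside that span. For a further step in this class, take 3.7 kcal/mol off its reaction energy at M06-2X/def2-TZVP to estimate the one at ωB97M-V/def2-TZVP, allowing 1.4 kcal/mol, that span's farthest reach from its median; the margin tells how well the one level can stand in for the other in this class, not how accurate either is. This step by the rule: -21.3 kcal/mol less 3.7 kcal/mol comes to -25.0 kcal/mol, against -24.4 kcal/mol at ωB97M-V/def2-TZVP; the difference, 0.6 kcal/mol, is inside the margin; without the median shift the two values lie 3.1 kcal/mol apart.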